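`c1ccc([N+:8](=[CH2:6])[O-:4])cc1.CN(C)[CH:5]=[CH2:2]`

A phenyl ring stands on N8 of the nitrone `c1ccc([N+:8](=[CH2:6])[O-:4])cc1`, and N8 also carries O4 and the methylene end C6. A dimethylamino group stands on C5 of the alkene `CN(C)[CH:5]=[CH2:2]`, and C2 is a methylene end. The reaction as drawn is `c1ccc([N+:8](=[CH2:6])[O-:4])cc1.CN(C)[CH:5]=[CH2:2]>>CN(C)[C@@H:5]1[CH2:6][N:8](c2ccccc2)[O:4][CH2:2]1`.

As drawn, from left to right, this step is a 1,3-dipolar cycloaddition of a nitrone to an alkene.

Which bonds change? Two bonds form, C6-C5 and O4-C2, so a five-membered ring closes through C5, C6, N8, O4 and C2. C6-N8 drops to a single bond, and C5-C2 drops to a single bond.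

How high should the climb be? From the structures one would expect the dimethylamino group to push density onto C2 and make it the nucleophilic end. The forecaster reasoned that the bonds as drawn would give the less natural pairing, since C2 would end up on oxygen. It reasoned that the transition state would then gain less from the polarization, and it thought that the barrier would stand above that of the alternative pairing. The forecaster thought that the high reactivity of both partners would temper that cost.

And how much energy should the step release? The forecaster expected the exchange of pi bonds for two sigma bonds to release energy, and it thought that the lost conjugation of the phenyl group with the nitrone and of the amino lone pair with the alkene would temper the gain.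

What comes out of the calculation? The setting, unless another is named: electronic energy, ωB97M-V/def2-TZVP//B3LYP-D3(BJ)/def2-SVP, the gas phase, with a barrier measured from the separated molecules. The saddle point of this step has a barrier of 17.0 kcal/mol above the separated molecules, in electronic energy at ωB97M-V/def2-TZVP//B3LYP-D3(BJ)/def2-SVP in the gas phase. The blind forecast of 14.0 kcal/mol for the barrier in electronic energy above the separated molecules at ωB97M-V/def2-TZVP//B3LYP-D3(BJ)/def2-SVP in the gas phase turned out 3.0 kcal/mol too low.

From where is that climb counted? The two partners also form a complex at the reactant end of the path, and that minimum gives a barrier of 23.6 kcal/mol above the complex of the two partners, in electronic energy at ωB97M-V/def2-TZVP//B3LYP-D3(BJ)/def2-SVP in the gas phase. Counted from the complex of the two partners the barrier in electronic energy at B3LYP-D3(BJ)/def2-SVP in the gas phase is 9.4 kcal/mol higher than counted from the separated molecules. Keep basis-set superposition in mind: with a double-zeta basis, partners that sit close use each other's basis functions, so the complex and the saddle point both come out a few kcal/mol too low relative to the separated molecules.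

What does the level of theory do to the number? Keeping the structures of the saddle point and of the minima on both sides as B3LYP-D3(BJ)/def2-SVP gave them, the barrier in electronic energy above the separated molecules in the gas phase is 10.7 kcal/mol at B3LYP-D3(BJ)/def2-SVP, 13.2 kcal/mol at M06-2X/6-31G(d), 9.5 kcal/mol at PBE0-D3(BJ)/def2-SVP, 13.4 kcal/mol at ωB97X-D/def2-SVP and 17.0 kcal/mol at ωB97M-V/def2-TZVP. Three of these levels also come as shifts. With B3LYP-D3(BJ)/def2-SVP as the reference, M06-2X/6-31G(d)//B3LYP-D3(BJ)/def2-SVP gives a barrier, counted from the separated molecules, that is 2.5 kcal/mol higher, in electronic energy in the gas phase. With B3LYP-D3(BJ)/def2-SVP as the reference, PBE0-D3(BJ)/def2-SVP//B3LYP-D3(BJ)/def2-SVP gives a barrier, counted from the separated molecules, that is 1.2 kcal/mol lower, in electronic energy in the gas phase. With B3LYP-D3(BJ)/def2-SVP as the reference, ωB97X-D/def2-SVP//B3LYP-D3(BJ)/def2-SVP gives a barrier, counted from the separated molecules, that is 2.7 kcal/mol higher, in electronic energy in the gas phase.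

What does a continuum medium do? Toluene stands at one end of the comparison. At B3LYP-D3(BJ)/def2-SVP, in electronic energy, a conductor-like polarizable continuum model of toluene in place of the gas phase raises the barrier, counted from the separated molecules, by 1.8 kcal/mol. At B3LYP-D3(BJ)/def2-SVP, in electronic energy, the SMD (solvation model based on density) continuum model of toluene in place of the gas phase raises the barrier, counted from the separated molecules, by 1.9 kcal/mol. Acetonitrile stands at the other. At B3LYP-D3(BJ)/def2-SVP, in electronic energy, a conductor-like polarizable continuum model of acetonitrile in place of the gas phase raises the barrier, counted from the separated molecules, by 3.2 kcal/mol. At B3LYP-D3(BJ)/def2-SVP, in electronic energy, the SMD (solvation model based on density) continuum model of acetonitrile in place of the gas phase raises the barrier, counted from the separated molecules, by 2.9 kcal/mol.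

Where does the step lead? The path ends with a reaction energy that comes to -25.1 kcal/mol between the minima at the two ends of the path, in electronic energy at ωB97M-V/def2-TZVP//B3LYP-D3(BJ)/def2-SVP in the gas phase. The same path shows a reaction energy that comes to -18.2 kcal/mol between the minima at the two ends of the path, in electronic energy at B3LYP-D3(BJ)/def2-SVP in the gas phase. The two sides have a reaction energy that comes to -31.5 kcal/mol between the separate, relaxed molecules of the two sides, in electronic energy at ωB97M-V/def2-TZVP//B3LYP-D3(BJ)/def2-SVP in the gas phase. The blind forecast of -33.0 kcal/mol for the reaction energy in electronic energy between the separate, relaxed molecules of the two sides at ωB97M-V/def2-TZVP//B3LYP-D3(BJ)/def2-SVP in the gas phase turned out 1.5 kcal/mol too low, which counts as a hit.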